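`C1CC[S:3]CC1.C1C[CH:5]([Cl:2])C1`

Note to self on this one: there are two bonds to track. S3-C5 has to form and C5-Cl2 has to break, and the step is written as `C1CC[S:3]CC1.C1C[CH:5]([Cl:2])C1>>C1CC[S+:3]([CH:5]2CCC2)CC1.[Cl-:2]`. The step drawn here, read from left to right, is a bimolecular alkylation of a sulfide by an alkyl halide to a sulfonium salt.

Left side of the arrow first. The sulfide `C1CC[S:3]CC1` is a six-membered ring of five carbons and one sulfur. That sulfur is S3, bonded to two ring carbons and carrying no formal charge. The alkyl halide `C1C[CH:5]([Cl:2])C1` is a four-membered ring of carbons with one chlorine on it. The carbon bearing the chlorine is C5, bonded to two ring neighbours, one hydrogen and Cl2.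

Now the right side. The cation `C1CC[S+:3]([CH:5]2CCC2)CC1` carries both rings, joined through one new bond. S3 has three bonds to carbon there and a formal positive charge. C5 has S3 as its substituent in place of Cl2. Cl2 stands alone with a formal negative charge, as `[Cl-:2]`. Both partners on the left are neutral as drawn, and the right side is one cation and one anion. Every other bond in the two rings stays as drawn.

I want two things from the path: how the energy runs, and what the two changing bonds do along it. The conventions go down here, so I can find them again. What follows is electronic energy at B3LYP-D3(BJ)/ma-def2-SVP (with p functions on hydrogen) in a conductor-like polarizable continuum model of acetonitrile wherever nothing else is named, with each barrier counted from the complex of the two partners; the geometries were optimised in that medium too. The charges are IAO charges and the bond orders are of Wiberg's kind, in the IAO basis. The path runs in one stage.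

Start the walk with the distance from S3 to C5 and the bond from C5 to Cl2. 4% into the stretch of the path in which the bonds change, the electronic energy at B3LYP-D3(BJ)/ma-def2-SVP (with p functions on hydrogen) in a conductor-like polarizable continuum model of acetonitrile stands at 8.1 kcal/mol above the complex of the two partners; S3-C5 is 3.08 Å long (bond order 0.03), C5-Cl2 is 2.03 Å long (0.82).

Keep C5 in view: it is the atom that both changing bonds share. Where does the transition state lie? The transition state lies at 47% of the stretch of the path in which the bonds change. How much of the change in bond order has happened there? The two forming and breaking bonds have made 48% of their change in bond order at the transition state, on average: by that measure (under 40% early, over 60% late) it is central; where it lies on the way, in per cent of the stretch, is another measure. And how high is that point? The climb comes out as a barrier in electronic energy above the complex of the two partners at B3LYP-D3(BJ)/ma-def2-SVP (with p functions on hydrogen) in a conductor-like polarizable continuum model of acetonitrile that comes to 20.3 kcal/mol. Next to it stands a barrier in electronic energy above the complex of the two partners at ωB97M-V/def2-TZVP//B3LYP-D3(BJ)/ma-def2-SVP (with p functions on hydrogen) in a conductor-like polarizable continuum model of acetonitrile that comes to 28.4 kcal/mol.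

Back to the two atoms bonded to C5 in the drawings, S3 on the right of the arrow and Cl2 on the left. 75% into the stretch of the path in which the bonds change, the electronic energy at B3LYP-D3(BJ)/ma-def2-SVP (with p functions on hydrogen) in a conductor-like polarizable continuum model of acetonitrile stands at 13.3 kcal/mol above the complex of the two partners; S3-C5 is 2.30 Å long (bond order 0.66), C5-Cl2 is 2.84 Å long (0.08). At 75% of that stretch the path is not yet at its end: the energy there lies 21.9 kcal/mol above the minimum at the product end of the path. The whole path has a reaction energy in electronic energy between the minima at the two ends of the path at B3LYP-D3(BJ)/ma-def2-SVP (with p functions on hydrogen) in a conductor-like polarizable continuum model of acetonitrile that comes to -8.6 kcal/mol.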